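Two bonds define the step `C1CCCCC1NC(=O)c1c[n:6]c2c(C)cccc2c1O.[CH3:4][Br:5]>>C1CCCC(NC(=O)c2c[n+:6](c3c(c2O)cccc3C)[CH3:4])C1.[Br-:5]`: N6-C4 forms and C4-Br5 breaks. What happens here is a substitution of halide by a pyridine-type ring nitrogen. The substrate is built on two fused six-membered rings. N6 lies in one of them and carries no hydrogen; its two ring neighbours are a carbon bearing one hydrogen and a ring-fusion carbon. The ring-fusion carbon is joined to the carbon that bears the methyl group, which belongs to the other ring. The hydrogen-bearing neighbour of N6 is joined to the carbon with the cyclohexyl amide group, and the next ring carbon bears the hydroxyl group. C4 is the carbon of the bromomethane, with three hydrogens and Br5 as its substituents. How far apart do N6 and C4 stand at the transition state, what has become of C4-Br5 there, and what angle do the three atoms make? In the bromomethane, the calculation places a C4-Br5 distance of 1.94 Å at the reactant end. The saddle point has lengths of 1.90 Å for N6-C4 and 2.52 Å for C4-Br5 at the saddle and N6-C4-Br5 at 178° at the saddle point. In the product, the computed structure has N6-C4 measuring 1.47 Å at the product end. How much of each bond is present at the saddle point? For this question, the charges and the Wiberg bond orders are from GFN2-xTB. The transition state carries an N6-C4 bond order of 0.43 at the saddle and a C4-Br5 bond order of 0.50. The left side of the drawing holds two neutral molecules, and the right side holds a cation, with the formal positive charge on N6, and the bromide anion. Which partner gives up charge at the transition state? The substrate has given up charge at the saddle point, and the bromomethane has taken up charge at the transition state. What remains is the height of the step. OrbMol v2 (a neural network potential) yielded both energies and geometries. For the energy, gas-phase electronic energy is meant, measured from the isolated molecules, where nothing else is named. The calculation returns a barrier of 30.6 kcal/mol for this step. The barrier is that of a single starting conformer. The potential imitates ωB97M-V/def2-TZVPD.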